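`C[C:9]#[N+:8][O-:3].C[C:7](C)=[N:1]C1CC1`

One group differs between the two reactions: the substituent on C9 is methyl in one member and vinyl in the other, and everything else stays as it is. The methyl member, drawn with its reacting atoms labelled, is `C[C:9]#[N+:8][O-:3].C[C:7](C)=[N:1]C1CC1>>C[C:9]1=[N:8][O:3][C:7](C)(C)[N:1]1C1CC1`. The vinyl member swaps in `C=C[C:9]#[N+:8][O-:3]` and keeps the same partner, `C[C:7](C)=[N:1]C1CC1`.

Reading the drawing: C9-N1 forms, O3-C7 forms, C9-N8 drops to a double bond, and N1-C7 drops to a single bond. C9, N8, O3, C7 and N1 make up the new ring of five atoms. The varied group sits directly on C9, an atom that gains a bond. O3 carries the other new bond, with N8 between O3 and C9. C7 keeps its two methyl groups and N1 keeps its cyclopropyl ring in both members.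

Three things are open for me. What does the swap do to the barrier? What happens to C9-N1, the bond at the carbon carrying the group? And what happens at O3-C7, with N8 between it and that carbon?

The setting, unless another is named: electronic energy, ωB97M-V/def2-TZVP//B3LYP-D3(BJ)/def2-SVP, the gas phase, with a barrier measured from the separated molecules. In the calculation, going from the vinyl member to the methyl member raises the barrier in electronic energy above the separated molecules at ωB97M-V/def2-TZVP//B3LYP-D3(BJ)/def2-SVP in the gas phase by 1.5 kcal/mol, from 9.0 kcal/mol to 10.5 kcal/mol.

Now each member's transition state, where the reacting atoms form a ring of five atoms. The bond orders are of Wiberg's kind, in the IAO basis, at B3LYP-D3(BJ)/def2-SVP. Start at the carbon that carries the group: how long is C9-N1 at each saddle point, and how much of its change has it made? The optimised structures show C9-N1 at 2.04 Å and O3-C7 at 2.44 Å at the transition state of the methyl member, alongside C9-N1 at 2.02 Å and O3-C7 at 2.62 Å at the transition state of the vinyl member. The two members are about the same in the C9-N1 distance, the share of its change in bond order that C9-N1 has made and the share of its change in bond order that O3-C7 has made, all at the transition state.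

On to the oxygen end of the ring, and the length of O3-C7. Here, O3-C7 at the transition state of the methyl member, 2.44 Å, is shorter than that bond at the transition state of the vinyl member, 2.62 Å. Which new bond has come further in the vinyl member? At the transition state of the vinyl member, C9-N1 is further along than O3-C7. Where along the path do these saddle points stand? The transition state is early in both members.

Where does the step end? The products are `CC1=NOC(C)(C)N1C1CC1` for methyl and `C=CC1=NOC(C)(C)N1C1CC1` for vinyl, each with the new ring in place. For the energy of the whole step, the reaction energy in electronic energy between the separate, relaxed molecules of the two sides at ωB97M-V/def2-TZVP//B3LYP-D3(BJ)/def2-SVP in the gas phase for the methyl member, -47.7 kcal/mol, is lower than that for the vinyl member, -45.9 kcal/mol.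

Back to the barrier, now with the energies of the geometry method: the barrier in electronic energy above the separated molecules at B3LYP-D3(BJ)/def2-SVP in the gas phase for the vinyl member, 5.2 kcal/mol, is lower than that for the methyl member, 7.6 kcal/mol.

Does the O3-C7 distance at the transition state go along with the barrier here?

In this pair the lower barrier in electronic energy above the separated molecules at ωB97M-V/def2-TZVP//B3LYP-D3(BJ)/def2-SVP in the gas phase goes with the longer O3-C7 distance at the transition state.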